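What can be read off the drawn structures before any energy is known? The ylide `[CH2-:1]/[N+:6](C)=[CH:8]\C#N` is the same in both reactions. It carries a cyano group on C8, a methyl group on N6, and nothing but hydrogen on C1. The alkene partner is `[CH2:5]=[CH:3]C(F)(F)F` in one case and `[CH2:5]=[CH:3]C` in the other. The varied group sits on C3, an atom that receives a new bond, and next to C5. In the drawn reaction `C/[N+:6]([CH2-:1])=[CH:8]/C#N.FC(F)(F)[CH:3]=[CH2:5]>>C[N:6]1[CH2:1][CH2:5][C@H:3](C(F)(F)F)[C@@H:8]1C#N` the bonds C8-C3 and C1-C5 form, and a pyrrolidine results.

What would such a change do to the barrier? The forecaster reasoned that the ylide reacts through its filled orbital with the empty orbital of the alkene. It reasoned that a methyl group raises this empty orbital, and that the alkene would then be an ordinary, unactivated partner. The trifluoromethyl group was expected to pull that orbital down, to polarise the double bond toward a match of C5 with C1, and to stabilise negative charge gathering on C3. The forecaster expected the trifluoromethyl member to have the lower barrier by a clear margin. It thought the cyano group on the ylide would temper that margin somewhat.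

To test this one has to know how the energies are counted: unless something else is named, an energy here is an electronic energy at ωB97M-V/def2-TZVP on geometries from B3LYP-D3(BJ)/def2-SVP in the gas phase, and a barrier is counted from the separated molecules. The members are compared by their exo transition states, and the endo ones are left out. On the direction, the blind forecast that the trifluoromethyl member would have the lower barrier holds: the barrier in electronic energy above the separated molecules at ωB97M-V/def2-TZVP//B3LYP-D3(BJ)/def2-SVP in the gas phase for the trifluoromethyl member, 2.2 kcal/mol, is lower than that for the methyl member, 3.4 kcal/mol. As to size, the blind forecast of 4.0 kcal/mol for the gap by which the trifluoromethyl member would lie below the other, both barriers taken in electronic energy above the separated molecules at ωB97M-V/def2-TZVP//B3LYP-D3(BJ)/def2-SVP in the gas phase, came out 2.8 kcal/mol too large. Stated from one member to the other, the barrier in electronic energy above the separated molecules at ωB97M-V/def2-TZVP//B3LYP-D3(BJ)/def2-SVP in the gas phase of the trifluoromethyl member lies 1.2 kcal/mol below that of the methyl member.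

Which features of the two transition states have to be known next? A convention comes with them: charges are IAO charges and bond orders are Wiberg bond orders in the IAO basis, at B3LYP-D3(BJ)/def2-SVP. The varied group stands on C3, and there the charge on C3 at the transition state of the methyl member, -0.13 e, is more positive than that at the transition state of the trifluoromethyl member, -0.22 e. Its bonding partner is C8, where the charge on C8 at the transition state of the methyl member, -0.22 e, is more negative than that at the transition state of the trifluoromethyl member, -0.19 e. At the other alkene carbon the calculation finds C5 with a charge of -0.29 e at the transition state of the trifluoromethyl member and C5 with a charge of -0.31 e at the transition state of the methyl member. Beyond these atoms, the two members are about the same in the mean share of their change in bond order that the two forming bonds have made, the charge on C1 and the synchronicity, all at the transition state. Along the path, the transition state is early in both members. Where does each step end? In the computed energies the reaction energy in electronic energy between the separate, relaxed molecules of the two sides at ωB97M-V/def2-TZVP//B3LYP-D3(BJ)/def2-SVP in the gas phase for the methyl member, -62.6 kcal/mol, and that for the trifluoromethyl member, -62.8 kcal/mol, are about the same. How does the comparison look at the level of the geometries? There the barrier in electronic energy above the separated molecules at B3LYP-D3(BJ)/def2-SVP in the gas phase for the methyl member, -0.1 kcal/mol, is higher than that for the trifluoromethyl member, -1.6 kcal/mol.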